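We have two molecules on the board, `[CH2:5]=[C:2]=O` and `[O:1]=[C:4]=CBr`, so let us look at what sits on the reacting atoms. In the parent ketene, C5 is a bare methylene end with two hydrogens. It is double-bonded to C2, and C2 carries the ketene oxygen. In the other molecule, C4 sits between O1 and a carbon that bears one hydrogen and the bromine, so the bromine stands next to a reacting atom and on none of them. C2 and C4 each carry two double bonds.

Now the drawn product, `O=[C:2]1[CH2:5]/[C:4](=C/Br)[O:1]1`. Its ring has four atoms. The carbon with the bromine stays outside that ring, doubly bonded to C4. Two bonds form, C5-C4 and C2-O1. C5-C2 drops to a single bond, and C4-O1 drops to a single bond. Each molecule thus gives one double bond to the ring: a carbon-carbon one from the parent ketene and a carbon-oxygen one from the bromoketene.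

The step drawn here, read from left to right, is a [2+2] cycloaddition of two ketenes to a 4-alkylidene beta-lactone (the diketene type).

What would one make of this with no numbers at hand? The forecaster reasoned that C5 would be the nucleophilic end of its ketene. It thought that O1 and the bromine-bearing carbon would both pull electron density from C4, the most electrophilic site of the pair. One would expect C5 to reach C4 first, with negative charge gathering on O1 and positive charge on C2. Only once that contact had advanced would O1 swing onto C2 and close the ring. The forecaster concluded that C5-C4 would change before C2-O1. It concluded that the path would run in two stages.

The forecaster argued that the bromine should ease the climb from the complex. It expected the loss of two cumulated double bonds and the building of a four-membered ring to keep a barrier in place. The forecaster judged that the saddle would lie near the middle of the path. It pictured the two ketene units only partly bent at that point.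

Now we turn to the calculation, and two conventions go on the board. The level is B3LYP-D3(BJ)/def2-SVP in the gas phase and the energies are given in electronic energy, unless something else is named; a barrier is counted from the complex of the two partners. The bond orders are of Wiberg's kind, in the IAO basis.

We walk along the path from the reactant end. Our eyes go to the two contacts that must close, C5-C4 and C2-O1, and to the energy beside them. At 26% of the stretch of the path in which the bonds change the electronic energy at B3LYP-D3(BJ)/def2-SVP in the gas phase is 14.1 kcal/mol above the complex of the two partners, with C5-C4 at 1.94 Å (bond order 0.39), C2-O1 at 2.75 Å (0.06).

Where on this stretch is the saddle point? The transition state comes at 48% of the stretch of the path in which the bonds change. The blind forecast that the transition state would be central holds: judged by how far the bond changes have come, the transition state is central.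

How high does the saddle point stand? The climb to it comes out as an 18.3 kcal/mol barrier in electronic energy above the complex of the two partners at B3LYP-D3(BJ)/def2-SVP in the gas phase. Right beside it stands an 18.5 kcal/mol barrier in electronic energy above the complex of the two partners at ωB97M-V/def2-TZVP//B3LYP-D3(BJ)/def2-SVP in the gas phase. The blind forecast of 22.0 kcal/mol for the barrier in electronic energy above the complex of the two partners at B3LYP-D3(BJ)/def2-SVP in the gas phase was 3.7 kcal/mol too high.

Now the two new bonds, one against the other. C5-C4 is half changed at 32% of the stretch of the path in which the bonds change, and C2-O1 is half changed at 72% of that stretch. The blind forecast that C5-C4 would change before C2-O1 along the path holds: along the path C2-O1 lags behind C5-C4.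

And the shape of the whole path? The forecast that the path would run in two stages does not hold: the path runs in one stage.

Past the saddle point we go back to the same two contacts and read them again. At 76% of the stretch of the path in which the bonds change the electronic energy at B3LYP-D3(BJ)/def2-SVP in the gas phase is 5.8 kcal/mol above the complex of the two partners, with C5-C4 at 1.53 Å (bond order 0.92), C2-O1 at 1.84 Å (0.56). At 76% of that stretch the path is not yet at its end: the energy there lies 33.7 kcal/mol above the minimum at the product end of the path. The calculation gives a -27.9 kcal/mol reaction energy in electronic energy between the minima at the two ends of the path at B3LYP-D3(BJ)/def2-SVP in the gas phase.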